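The ring of atoms in which the bonds change has five members at the saddle point of this reaction: `[N-:4]=[N+:9]=[O:1].CC(=O)O[C:3]1=[CH:7]CCCC1>>CC(=O)O[C@:3]12CCCC[C@H:7]1[N:4]=[N:9][O:1]2`. As drawn, from left to right, this step is a 1,3-dipolar cycloaddition of nitrous oxide to an alkene. Nitrous oxide is a chain of three atoms, with N9 bonded to both N4 and O1. As drawn, N9 has a double bond to each neighbour and carries a formal positive charge, N4 carries a formal negative charge, and O1 is uncharged. The two ends of this chain, N4 and O1, are the atoms that acquire new partners. The alkene is cyclohexenyl acetate, a six-membered carbon ring whose one double bond lies between C3 and C7; the other four ring atoms are methylene groups. The two alkene carbons differ as drawn. C3 bears the ester oxygen of the acetate group and no hydrogen, whereas C7 bears one hydrogen. No bond of the ester group changes in this step. Two bonds form. O1-C3 forms, joining the oxygen end of the chain to the carbon with the ester oxygen. N4-C7 forms, joining the negatively charged nitrogen end to the carbon with the hydrogen. O1-N9 drops to a single bond, and C3-C7 drops to a single bond. N4-N9 is drawn as a double bond on both sides of the arrow. The product is a neutral bicycle, in which a new five-membered ring of O1, N9, N4, C7 and C3 shares the C3-C7 edge with the six-membered carbon ring. C3 now bears two oxygens, O1 and the ester oxygen, while C7 bears N4 and its hydrogen, and both carbons are drawn as stereocentres. Both barriers count from the separated molecules, at B3LYP-D3(BJ)/def2-SVP, with geometries and harmonic frequencies of that level, as ideal gases at 298.15 K and 1 atm each; in this class two molecules meet at the saddle point. Added here are the changes in zero-point energy and thermal enthalpy and the entropy term, which is minus the temperature times the change in entropy. 24.7 kcal/mol in electronic energy, 36.9 kcal/mol in free energy: a correction of +12.2 kcal/mol. Two molecules become one unit at the saddle point, so free motion turns into vibration: the entropy term alone comes to +12.3 kcal/mol. Four in five of 76 counted reactions of the class show a correction from +11.7 kcal/mol to +12.3 kcal/mol, median +12.0 kcal/mol; here it lies inside that range. For a further reaction of the class: its electronic barrier plus 12.0 kcal/mol, margin 0.3 kcal/mol: enough in at least four of five counted reactions. 24.7 kcal/mol plus 12.0 kcal/mol makes 36.7 kcal/mol; computed: 36.9 kcal/mol; the gap, 0.2 kcal/mol, lies inside the margin.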